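Consider `[O:9]=[C:7]([NH2:14])[CH:6]1[CH2:2][CH2:5]1>>[CH2:2]=[CH2:5].[O:9]=[C:7]=[CH:6][NH2:14]`, the first reaction, and `[H]/N=[CH:10]/[NH:8]C(=O)C(=C)C>>C=C(C)C(=O)[N:8]=[C:10]=N.[H][H]`, the second reaction. Which stands higher in free energy, the barrier of the cyclopropane amide that sheds ethene or that of the acyl formamidine that sheds dihydrogen, and how far apart do the two lie?

The first reaction starts from cyclopropanecarboxamide, `[O:9]=[C:7]([NH2:14])[CH:6]1[CH2:2][CH2:5]1`. Its ring holds three carbon atoms, C6, C2 and C5, and C2 and C5 are both methylene groups. The amide group stands on C6: C7 is its carbonyl carbon, O9 its oxygen and N14 its amino nitrogen. Three bonds break in this reaction. N14-C7 is the amide bond itself, and its breaking takes the amino group off the carbonyl carbon. C6-C2 and C6-C5 are the two ring bonds that meet at C6, and their breaking opens the ring and takes both methylene groups off C6. One bond forms, N14-C6, and it places the amino group on the ring carbon that carried the amide group. The amino group has thus moved from C7 to the neighbouring carbon. C2-C5, the remaining ring bond, rises to a double bond. The two methylene groups end as ethene, `[CH2:2]=[CH2:5]`. C7-C6 rises to a double bond as well. The other atoms end as aminoketene, `[O:9]=[C:7]=[CH:6][NH2:14]`. In that structure C7 carries double bonds to C6 and to O9, and N14 stands on C6. The hydrogens of the starting amide sit on N14, C6, C2 and C5, and each stays on its atom in the drawing of the products.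

The second reaction starts from an acyl formamidine, `[H]/N=[CH:10]/[NH:8]C(=O)C(=C)C`. An imine nitrogen with a hydrogen of its own is double-bonded to C10, C10 carries H10, and a single bond joins C10 to N8. N8 carries H8 and the methacryloyl group, a carbonyl on an alkene carbon that also bears a methyl group and a methylene end. Two bonds break here, C10-H10 and N8-H8, and they sit on neighbouring atoms. One bond forms, H8-H10, between the two hydrogens. These two hydrogens end as dihydrogen, `[H][H]`. N8-C10 rises to a double bond. The heavy atoms end as an acyl carbodiimide, `C=C(C)C(=O)[N:8]=[C:10]=N`. In that structure C10 carries double bonds to N8 and to the imine nitrogen. The methacryloyl group keeps its carbonyl and its alkene from start to end, and the imine nitrogen keeps its hydrogen.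

Read side by side, the drawings share some features. Each starting structure has a nitrogen on a carbonyl carbon. In the cyclopropane amide that nitrogen is N14. In the acyl formamidine it is N8. In the first reaction that link is among the bonds that break, and in the second it stays in place. Each reaction also ends with a carbon that carries two double bonds. In the aminoketene that carbon is C7. In the acyl carbodiimide it is C10. The drawings part in several ways. A three-membered ring opens in the first reaction, and the second holds a chain with an alkene and two nitrogens. The first reaction rearranges links between carbon and nitrogen atoms. The second reaction removes H10 from C10 and H8 from N8 and joins the two hydrogens. Set side by side, one or more of the bonds that form or break in the second reaction end at a hydrogen atom, in the first reaction none does; both start from one molecule and end as more than one; the two are paired because their electronic barriers lie within 5.0 kcal/mol, their heavy atoms within three, they share no molecule and are not of one class. The carbonyl oxygen stays on its carbon in both drawings.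

All barriers here stand at ωB97M-V/def2-TZVP on geometries from B3LYP-D3(BJ)/def2-SVP in the gas phase; each barrier is counted from the minimum at the reactant end of the path. Temperature 298.15 K; zero-point and thermal terms from a frequency calculation at B3LYP-D3(BJ)/def2-SVP. The first reaction's barrier in kcal/mol: electronic energy 96.8; with zero-point energy 92.1; enthalpy 92.9; free energy (harmonic, 1 atm) 91.0; free energy (low modes after Grimme, 1 M) 91.1. The second reaction's barrier in kcal/mol: electronic energy 96.5; with zero-point energy 88.4; enthalpy 88.6; free energy (harmonic, 1 atm) 88.4; free energy (low modes after Grimme, 1 M) 88.3. Moving the standard state from 1 atm to 1 M leaves both free-energy barriers as they are: in each reaction one species goes in and one saddle point comes out. What is left of the last step once the standard state is set aside, +0.1 in the first reaction and -0.1 kcal/mol in the second, is the low modes' treatment after Grimme.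

The two barriers, within 1.0 kcal/mol of each other in electronic energy, lie 2.8 kcal/mol apart in free energy (low modes after Grimme, 1 M), the first reaction's the higher. Zero-point energy gives +3.4, the step to enthalpy +0.6, the step to free energy -1.7 and the last step +0.2 kcal/mol to the first reaction's barrier less the second's: in sum +2.5 kcal/mol, from +0.3 kcal/mol in electronic energy to +2.8 kcal/mol in free energy (low modes after Grimme, 1 M); a plus raises the first reaction's barrier against the second's. Of the four steps zero-point energy moves the gap most; that step leads in 81 of every 100 pairs of this kind (a hydrogen at the changing bonds in one reaction alone; both from one molecule to more than one) chosen as this one is, computed alike, in which one step leads at all; what zero-point energy gives, the step to free energy takes back in part. Adding zero-point energy moves the second reaction's barrier by -8.1 and the first reaction's by -4.7 kcal/mol: the second reaction's step is the lower.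

C10-H10, which breaks in the acyl formamidine, joins H10 to the carbon that stands between N8 and the imine nitrogen. The drawings show seven bonds to hydrogen at the start of the first reaction and eight at the start of the second. The first reaction has seven modes above 2,500 cm-1 in the reactant and seven at the saddle point; the second has eight and six; in both the first count equals the number of bonds to hydrogen atoms; the second reaction has two such modes fewer at its saddle point and two bonds to hydrogen that break, C10-H10 and N8-H8; the first reaction has none fewer and none that breaks. Of the two zero-point steps the modes above 2,500 cm-1 give 0.0 in the first reaction and -9.3 kcal/mol in the second, the lower in the second reaction; all other modes together give -4.7 in the first and +1.2 kcal/mol in the second. The zero-point step is the lower where a hydrogen is among the atoms whose bonds form or break, as in 82 of 100 pairs of this kind; here every pair of the kind is counted, whichever step leads, and only the two zero-point steps are compared. The modes above 2,500 cm-1 are the stretches of the bonds to hydrogen; in the second reaction the two bonds to hydrogen that break have no such stretch at the saddle point, and these stretches' zero-point energy comes off the barrier; of the gap of 9.3 kcal/mol that the modes above 2,500 cm-1 put between the two zero-point steps, all other modes together close 5.9 kcal/mol again.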